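How much does the barrier of this step change when I swap the level of theory?

Let us begin with the structures: `C=CC(=O)NC` on the left, `CN=C=O` and `C=C` on the right. In the labelled form, `C=[CH:9][C:4](=O)[NH:1]C`, N1 carries a methyl group and the hydrogen H1, and it is joined to C4. C4 carries the carbonyl oxygen, and its other neighbour is C9, the inner carbon of a vinyl group with a methylene end beyond it. Now compare the two sides. H1 is bonded to N1 on the left and to C9 on the right, so N1-H1 breaks and C9-H1 forms. C4-C9 breaks as well, and N1-C4 rises to a double bond. At the saddle point the reacting atoms form a ring of four atoms: N1, H1, C9 and C4.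

That saddle point and the minima on both sides were optimised at B3LYP-D3(BJ)/def2-SVP. The levels M06-2X/def2-TZVP and ωB97M-V/def2-TZVP enter as single points on those geometries. Your question therefore splits in two. How far does the barrier shift at each of those two levels? And how high is it at each level?

What follows is electronic energy at B3LYP-D3(BJ)/def2-SVP in the gas phase wherever nothing else is named, with each barrier counted from the minimum at the reactant end of the path. Take the shifts one at a time. Going from B3LYP-D3(BJ)/def2-SVP to M06-2X/def2-TZVP//B3LYP-D3(BJ)/def2-SVP, in electronic energy in the gas phase, raises the barrier, counted from the minimum at the reactant end of the path, by 4.3 kcal/mol. Going from B3LYP-D3(BJ)/def2-SVP to ωB97M-V/def2-TZVP//B3LYP-D3(BJ)/def2-SVP, in electronic energy in the gas phase, raises the barrier, counted from the minimum at the reactant end of the path, by 3.5 kcal/mol.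

Now for the barriers themselves. Keeping the structures of the saddle point and of the minima on both sides as B3LYP-D3(BJ)/def2-SVP gave them, the barrier in electronic energy above the minimum at the reactant end of the path in the gas phase is 76.5 kcal/mol at B3LYP-D3(BJ)/def2-SVP, 80.8 kcal/mol at M06-2X/def2-TZVP and 80.0 kcal/mol at ωB97M-V/def2-TZVP.

What separates the two ends of the path? The step comes with a reaction energy of 17.0 kcal/mol in electronic energy between the minima at the two ends of the path at B3LYP-D3(BJ)/def2-SVP in the gas phase. Next comes a reaction energy of 16.7 kcal/mol in electronic energy between the minima at the two ends of the path at M06-2X/def2-TZVP//B3LYP-D3(BJ)/def2-SVP in the gas phase, and then a reaction energy of 17.5 kcal/mol in electronic energy between the minima at the two ends of the path at ωB97M-V/def2-TZVP//B3LYP-D3(BJ)/def2-SVP in the gas phase.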